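How far along its path does the saddle point of the step below lie, how does that go with the reaction energy, and does this step go with its class?

At the reactant end of the path, before any bond has started to change, the reaction stands as drawn: `C/[C:3](=[CH:1]/[C:4](C(F)(F)F)=[O:2])[O:8][C:5](=O)c1ccccc1F>>C[C:3](/[CH:1]=[C:4](/C(F)(F)F)[O:2][C:5](=O)c1ccccc1F)=[O:8]`. The step drawn here, read from left to right, is a 1,5-shift of an acyl group between the two oxygens of an enol ester of a 1,3-dicarbonyl compound.

The reactant is an enol ester. C3 carries a methyl group and the ester oxygen O8, and it is doubly bonded to C1. C1 carries one hydrogen and links C3 to C4. C4 carries a trifluoromethyl group and is a ketone carbon, doubly bonded to O2. O8 is singly bonded to C3 and to C5. C5 is the acyl carbon: it carries a doubly bonded oxygen of its own and a benzene ring, and that ring has a fluorine on the carbon next to the point of attachment.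

The product holds the same atoms in a new arrangement. C5, with its oxygen and its fluorinated ring, is now bonded to O2. C4 keeps its trifluoromethyl group and now carries O2 as an ester oxygen. C3 keeps its methyl group and is now a ketone carbon, doubly bonded to O8, so an acetyl group stands on C1.

One bond forms and one breaks: O2-C5 forms and O8-C5 breaks, so the acyl group passes from O8 to O2. Four other bonds change in the same step. C4-C1 rises to a double bond and C3-O8 rises to a double bond, while O2-C4 drops to a single bond and C1-C3 drops to a single bond. The two oxygens thus trade roles: O8 goes from ester oxygen to ketone oxygen, and O2 from ketone oxygen to ester oxygen. The groups at the reacting atoms stay in place throughout: the trifluoromethyl group on C4, the hydrogen on C1, the methyl group on C3, and the fluorinated ring on C5.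

Energies are electronic, at B3LYP-D3(BJ)/def2-SVP in the gas phase, counted from the minimum at the reactant end of the path; how far a bond has come means the share made of its change in Wiberg bond order between the path's two ends. This step's barrier is 13.8 kcal/mol and its reaction energy +0.6 kcal/mol. The saddle point has O2-C5 at 1.76 Å (bond order 0.45) and O8-C5 at 1.77 Å (bond order 0.45). 51%: so far, on the mean, the two forming and breaking bonds have come at the saddle point; over 73 steps of the class, computed alike, the median is 50%, and the middle eight tenths run from 49% to 51%: this step lies at the upper edge of that span, within a point of its end. Up to a reaction energy of +0.3 kcal/mol, their median, these steps make up the half with the lower reaction energies, with saddle points at a median of 50%; the other half at 51%: within a point of each other: in this class the two halves do not part; this step is of the half with the higher reaction energies. Three classes, computed alike and ordered by their median reaction energies, each with that median and, behind it, the median of how far the bonds have come at its saddle points: 120 steps of the kind an epoxidation of an alkene by a peracid (the Prilezhaev reaction): -52.6 kcal/mol, 28%; 43 steps of the kind a retro-Diels-Alder loss of an alkene from a bicyclooctadiene to an arene: -10.3 kcal/mol, 50%; this step's own class, 73 steps: +0.3 kcal/mol, 50%. Eight of ten or more of the steps of this step's class keep within one point of its median; allow for as much on a next step of the class.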